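Student: When `C=[N+]([O-])C1CC1` meets `C#Cc1ccccc1F`, which way round does the ring close?

Tutor: Does the carbon carrying the fluorophenyl ring end up bonded to the oxygen, or to the methylene carbon? Let us put labels on the atoms and read the structures. In `C1CC1[N+:1](=[CH2:4])[O-:6]` the nitrogen N1 carries the cyclopropyl ring, the oxygen O6 and a double bond to the methylene carbon C4, with a formal positive charge on N1 and a formal negative charge on O6. In `Fc1ccccc1[C:2]#[CH:7]` a triple bond joins C2, which carries the fluorophenyl ring, to C7, which carries a hydrogen. C4 and O6 each need a new partner, C2 and C7 are the two carbons on offer, and there are two ways to pair them.

One way is `C1CC1[N+:1](=[CH2:4])[O-:6].Fc1ccccc1[C:2]#[CH:7]>>Fc1ccccc1[C:2]1=[CH:7][CH2:4][N:1](C2CC2)[O:6]1`. Here C4-C7 forms and O6-C2 forms, and the product is `Fc1ccccc1C1=CCN(C2CC2)O1`. I will call this the substituted carbon at oxygen path. The other way is `C1CC1[N+:1](=[CH2:4])[O-:6].Fc1ccccc1[C:2]#[CH:7]>>Fc1ccccc1[C:2]1=[CH:7][O:6][N:1](C2CC2)[CH2:4]1`. Here C4-C2 forms and O6-C7 forms, and the product is `Fc1ccccc1C1=CON(C2CC2)C1`. This one is the substituted carbon at carbon path.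

Look at what the two products share. Each holds a ring of five atoms, C2, C7, C4, N1 and O6, with a double bond between C2 and C7. In each, C4-N1 drops to a single bond. The difference lies in the partners alone: in one product O6 is bonded to the aryl-bearing C2 and C4 to the hydrogen-bearing C7, and in the other product these two partners are swapped.

That leaves several questions open. How far have the new bonds come at each transition state? Do the two new bonds of a path keep pace, or does one run ahead? How high is each barrier, and does one path have the lower one?

On both paths the reacting atoms form a ring of five atoms at the transition state, and that ring is where we look. The bond orders are of Wiberg's kind, in the IAO basis, at B3LYP-D3(BJ)/def2-SVP.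

Take the pair C4-C7 and O6-C2 now. C4-C7 has covered 41% of the way to its product bond order at the transition state of the substituted carbon at oxygen path, while O6-C2 has covered 20% of the way to its product bond order. Turn then to the pair C4-C2 and O6-C7. C4-C2 has covered 33% of the way to its product bond order at the transition state of the substituted carbon at carbon path, and O6-C7 has covered 33% of the way to its product bond order.

Energy comes next. Energies are given in electronic energy at ωB97M-V/def2-TZVP//B3LYP-D3(BJ)/def2-SVP in the gas phase and a barrier is counted from the separated molecules, unless something else is named. Both paths begin from the same two molecules. In the calculation, the barrier in electronic energy above the separated molecules at ωB97M-V/def2-TZVP//B3LYP-D3(BJ)/def2-SVP in the gas phase on the substituted carbon at oxygen path, 13.1 kcal/mol, and that on the substituted carbon at carbon path, 13.0 kcal/mol, are about the same. As a single gap, the barrier in electronic energy above the separated molecules at ωB97M-V/def2-TZVP//B3LYP-D3(BJ)/def2-SVP in the gas phase of the substituted carbon at carbon path and that of the substituted carbon at oxygen path lie 0.1 kcal/mol apart, which counts as about the same. On your question of which way round the ring closes, the substituted carbon at carbon path and the substituted carbon at oxygen path lie too close to name a winner.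

And the two products? For these two rings, the reaction energy in electronic energy between the separate, relaxed molecules of the two sides at ωB97M-V/def2-TZVP//B3LYP-D3(BJ)/def2-SVP in the gas phase on the substituted carbon at oxygen path, -53.1 kcal/mol, and that on the substituted carbon at carbon path, -52.5 kcal/mol, are about the same.

What, then, sets the two transition states apart? Ask how far each has travelled from the starting molecules. The transition state is early in both paths, and the mean share of their change in bond order that the two forming bonds have made at the transition state of the substituted carbon at oxygen path, 31%, and that at the transition state of the substituted carbon at carbon path, 33%, are about the same.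

How evenly do the two new bonds of each path share the change? The synchronicity at the transition state of the substituted carbon at carbon path, 1.00, is larger than that at the transition state of the substituted carbon at oxygen path, 0.66. Seen path by path, C4-C7 is further along than O6-C2 at the transition state of the substituted carbon at oxygen path, whereas C4-C2 and O6-C7 are about equally far along at the transition state of the substituted carbon at carbon path.

One further pair of barriers remains to set beside the pair you have seen: the barrier in electronic energy above the separated molecules at B3LYP-D3(BJ)/def2-SVP in the gas phase on the substituted carbon at carbon path, 8.3 kcal/mol, is higher than that on the substituted carbon at oxygen path, 6.1 kcal/mol.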